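Let's begin at the reactant end of the path, where you still have two separate molecules and every bond is as drawn. Here is the whole step: `[CH:1]#[N+:2][S-:4].C/[CH:3]=[N:7]/C>>C[C@@H:3]1[CH:1]=[N:2][S:4][N:7]1C`. The step drawn here, read from left to right, is a 1,3-dipolar cycloaddition of a nitrile sulfide to an imine. This way round is computed here as a rival to the other one; whether partners of these two kinds take it in an experiment is not said here.

Take the left partner, `[CH:1]#[N+:2][S-:4]`, and read it atom by atom. C1 carries one hydrogen and is drawn with a triple bond to N2. N2 bears the formal positive charge, and it is bonded to S4, which bears the formal negative charge. You have a chain of three heavy atoms, with C1 at one end and S4 at the other. Now take the right partner, `C/[CH:3]=[N:7]/C`. C3 carries one hydrogen and a methyl group, and it is drawn with a double bond to N7, which carries the other methyl group.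

Now cross the arrow to `C[C@@H:3]1[CH:1]=[N:2][S:4][N:7]1C`. The product is a five-membered ring and carries no formal charges. Walk round it and you meet C3, C1, N2, S4 and N7, and then C3 again. C3 bears its hydrogen, its methyl group, C1 and N7. C1 keeps its hydrogen and is drawn with a double bond to N2. N7 is bonded to C3, S4 and its methyl group.

You can now list the changes. Two bonds form: C1-C3 and S4-N7. C3-N7 drops to a single bond. C1-N2 is drawn triple on the left and double on the right.

For the walk along the path, energies are given in electronic energy at B3LYP-D3(BJ)/def2-SVP in the gas phase, unless something else is named, and a barrier is counted from the complex of the two partners. Also, the charges are IAO charges and the bond orders are of Wiberg's kind, in the IAO basis.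

Now watch C1 and C3, and S4 and N7: 3% into the stretch of the path in which the bonds change, the electronic energy at B3LYP-D3(BJ)/def2-SVP in the gas phase stands at 8.1 kcal/mol above the complex of the two partners; C1-C3 is 2.59 Å long (bond order 0.06), S4-N7 is 2.83 Å long (0.06).

Where does the transition state lie? The transition state lies at 36% of the stretch of the path in which the bonds change.

How high is that climb? The calculation finds a 15.2 kcal/mol barrier in electronic energy above the complex of the two partners at B3LYP-D3(BJ)/def2-SVP in the gas phase. Beside it stands an 18.9 kcal/mol barrier in electronic energy above the complex of the two partners at ωB97M-V/def2-TZVP//B3LYP-D3(BJ)/def2-SVP in the gas phase.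

How far have the bonds come at the transition state? Judged by how far the bond changes have come at the transition state, 33% on average (under 40% early, over 60% late), the transition state is early; the per cent of the stretch says where it lies on the way, which is another measure.

Along the path the bonds change in one stage.

Now your eye goes back to C1-C3 and S4-N7: 73% into the stretch of the path in which the bonds change, the electronic energy at B3LYP-D3(BJ)/def2-SVP in the gas phase stands at 3.8 kcal/mol below the complex of the two partners; C1-C3 is 1.57 Å long (bond order 0.91), S4-N7 is 2.33 Å long (0.71).

Mark this: the point at 73% of that stretch is not the path's end: its energy stands 22.2 kcal/mol above the minimum at the product end of the path. For the step as drawn, the calculation gives a reaction energy in electronic energy between the minima at the two ends of the path at B3LYP-D3(BJ)/def2-SVP in the gas phase that comes to -26.0 kcal/mol. B3LYP-D3(BJ)/def2-SVP puts this step's reaction energy too high: on the same geometries ωB97M-V/def2-TZVP gives -36.4 kcal/mol.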